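I read the bonds off `Fc1ccc([C:2]#[N+:6][S-:1])cc1.CS[CH:5]=[CH2:4]>>CS[C@H:5]1[S:1][N:6]=[C:2](c2ccc(F)cc2)[CH2:4]1`: C2-C4 and S1-C5 form, and no bond breaks. C4-C5 drops to a single bond. C2-N6 is drawn triple on the left and double on the right. As drawn, from left to right, this step is a 1,3-dipolar cycloaddition of a nitrile sulfide to an alkene. The product holds a five-membered ring. The fluorophenyl group stays on C2, and the methylthio group stands on C5.

Now I want the barrier of this step. Which number is that? Which kind of energy do I quote? From which zero do I count? I settle the convention now: what follows is electronic energy at ωB97M-V/def2-TZVP on geometries from B3LYP-D3(BJ)/def2-SVP in the gas phase wherever nothing else is named, with each barrier counted from the separated molecules. The step carries a 7.3 kcal/mol barrier in electronic energy above the separated molecules at ωB97M-V/def2-TZVP//B3LYP-D3(BJ)/def2-SVP in the gas phase.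

I keep that zero and walk through the kinds of energy, one rung at a time. The next rung is an 8.4 kcal/mol barrier in electronic energy with zero-point energy above the separated molecules at ωB97M-V/def2-TZVP//B3LYP-D3(BJ)/def2-SVP in the gas phase. Then comes a 7.9 kcal/mol barrier in enthalpy above the separated molecules at ωB97M-V/def2-TZVP//B3LYP-D3(BJ)/def2-SVP in the gas phase. I write down a 20.7 kcal/mol barrier in free energy (harmonic, 1 atm) above the separated molecules at ωB97M-V/def2-TZVP//B3LYP-D3(BJ)/def2-SVP in the gas phase. I swap the treatment of the low modes and note a 21.4 kcal/mol barrier in free energy (low modes after Grimme, 1 atm) above the separated molecules at ωB97M-V/def2-TZVP//B3LYP-D3(BJ)/def2-SVP in the gas phase.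

One term is left to pin down. The standard state of a free energy for dissolved species is the reference concentration at which every species is taken to stand. I change that reference and note an 18.8 kcal/mol barrier in free energy (harmonic, 1 M) above the separated molecules at ωB97M-V/def2-TZVP//B3LYP-D3(BJ)/def2-SVP in the gas phase. The other treatment of the low modes brings a 19.5 kcal/mol barrier in free energy (low modes after Grimme, 1 M) above the separated molecules at ωB97M-V/def2-TZVP//B3LYP-D3(BJ)/def2-SVP in the gas phase.

Now the zero itself. Every number so far starts from the separated molecules. The two partners can also meet, and that gives me a second place to start. I move my zero there and get a 15.5 kcal/mol barrier in electronic energy above the complex of the two partners at ωB97M-V/def2-TZVP//B3LYP-D3(BJ)/def2-SVP in the gas phase. I repeat the free-energy rung on this zero and write a 17.5 kcal/mol barrier in free energy (harmonic, 1 atm) above the complex of the two partners at ωB97M-V/def2-TZVP//B3LYP-D3(BJ)/def2-SVP in the gas phase. The low-mode rung brings a 16.7 kcal/mol barrier in free energy (low modes after Grimme, 1 atm) above the complex of the two partners at ωB97M-V/def2-TZVP//B3LYP-D3(BJ)/def2-SVP in the gas phase.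

How far apart do the two zeros lie? Counted from the complex of the two partners the barrier in electronic energy at B3LYP-D3(BJ)/def2-SVP in the gas phase is 10.4 kcal/mol higher than counted from the separated molecules. Keep basis-set superposition in mind: with a double-zeta basis, partners that sit close use each other's basis functions, so the complex and the saddle point both come out a few kcal/mol too low relative to the separated molecules.

Last question: where does the step lead? The step has a reaction energy of -44.5 kcal/mol in electronic energy between the minima at the two ends of the path at ωB97M-V/def2-TZVP//B3LYP-D3(BJ)/def2-SVP in the gas phase. It also has a reaction energy of -34.8 kcal/mol in electronic energy between the minima at the two ends of the path at B3LYP-D3(BJ)/def2-SVP in the gas phase.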